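On the board we have `c1ccc(-c2cnc[c:2]([N:1]=[N+:7]=[N-:3])[n:8]2)nc1>>c1ccc(-c2cnc[c:2]3[n:1][n:7][n:3][n:8]23)nc1`. The forecaster pictured the azide on C2 bent back over the ring with its terminal nitrogen N3 near the ring nitrogen N8. The step drawn here, read from left to right, is an azide-tetrazole ring closure.

Let us read the drawing slowly. C2 carries the azide chain of N1, N7 and N3. N8 is the ring nitrogen bonded to C2. The pyridyl ring stands on the carbon next to N8, and a second ring nitrogen stands across the ring from N8. N8-N3 forms, and C2, N1, N7, N3 and N8 then make up the new ring. The product carries a five-membered ring fused to the six-membered ring.

Now the height of the climb. The forecaster reasoned that N8 would bring its lone pair to N3. It reasoned that the second ring nitrogen and the pyridyl group would pull density out of the ring. The forecaster expected a weaker nucleophile than in a plain azidopyridine, and it reasoned that the barrier should be a little above the simplest cases. The forecaster judged that an azide end already close to N8 would cost little in reorganization, and that this should pull the other way.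

Then the geometry. The forecaster reasoned that N8 and N3 would start as a nonbonded pair and end as a single bond. It expected N8-N3 to be roughly midway between those two ends at the transition state. It expected the pi reorganization to be partly advanced, and it concluded that the transition state would be central.

We turn now to what the calculation gives. The level is ωB97M-V/def2-TZVP//B3LYP-D3(BJ)/def2-SVP in the gas phase, the energies are given in electronic energy with zero-point energy and a barrier is counted from the reactant at its lowest located minimum, unless something else is named. The path runs in one stage, with a single imaginary frequency of 306i cm-1 at the saddle point. For the ring closure we have a 20.5 kcal/mol barrier in electronic energy with zero-point energy above the reactant at its lowest located minimum at ωB97M-V/def2-TZVP//B3LYP-D3(BJ)/def2-SVP in the gas phase. The blind forecast of 21.0 kcal/mol for the barrier in electronic energy with zero-point energy above the reactant at its lowest located minimum at ωB97M-V/def2-TZVP//B3LYP-D3(BJ)/def2-SVP in the gas phase turned out 0.5 kcal/mol too high, which counts as a hit. For the whole step, from `[N-]=[N+]=Nc1cncc(-c2ccccn2)n1` to `c1ccc(-c2cncc3nnnn23)nc1`, the calculation has a 0.5 kcal/mol reaction energy in electronic energy with zero-point energy between the reactant and the product, each at its lowest located minimum at ωB97M-V/def2-TZVP//B3LYP-D3(BJ)/def2-SVP in the gas phase.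

Let us go to the new bond. The product end of the board has N8-N3 measuring 1.35 Å at the product end of the path, and the optimised saddle point has N8-N3 measuring 1.94 Å at the transition state. The forecast of 2.05 Å for N8-N3 turned out 0.11 Å too long, which counts as a hit.

What about the electrons? The bond orders are of Wiberg's kind, in the IAO basis and the charges are IAO charges, at B3LYP-D3(BJ)/def2-SVP. On the ring side we find a charge of -0.31 e on N8 at the reactant end of the path and a charge of -0.17 e on N8 at the transition state. On the azide side we find a charge of -0.13 e on N3 at the reactant end of the path and a charge of -0.09 e on N3 at the transition state. The bonds of the saddle point carry an N8-N3 bond order of 0.49, a C2-N1 bond order of 1.20 and an N7-N3 bond order of 2.05. N8-N3 has covered 40% of the way to its product bond order. The blind forecast that the transition state would be central does not hold: the saddle point is early.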